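Which bonds have to break and which have to form in `COc1ccc([C:3]2=[C:6](F)[C:2](=[O:5])[C:9](=[O:7])[O:8]2)cc1>>COc1ccc([C:3]([C:6](F)=[C:2]=[O:5])=[O:8])cc1.[C-:9]#[O+:7]`? Two bonds break, O8-C9 and C9-C2, and no new bond joins atoms that were apart. C9 departs with O7 still on it, as carbon monoxide. The drawn ring has five atoms, C3, C6, C2, C9 and O8, and it is open in the product. What remains of it is a chain that runs from O8 through C3 and C6 to C2 and on to O5. Along that chain O8-C3 rises to a double bond, C6-C3 drops to a single bond and C2-C6 rises to a double bond, while in the departing carbon monoxide C9-O7 rises to a triple bond. The aryl ring with its methoxy group stays on C3, and the fluorine stays on C6.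

As drawn, from left to right, this step is a loss of carbon monoxide from a furan-2,3-dione to an alpha-oxoketene.

Two questions are open. How high does the saddle point lie, and how far does that number differ from one level to another? A careful reader asks for the origin of the structures ahead of any energy. The saddle point and the minima on both sides were optimised at B3LYP-D3(BJ)/def2-SVP, and every other level here is a single point on those structures. From here on, energies are given in electronic energy at B3LYP-D3(BJ)/def2-SVP in the gas phase and a barrier is counted from the reactant at its lowest located minimum, unless something else is named.

What does the level of the optimisation say? The calculation arrives at a barrier that comes to 36.9 kcal/mol above the reactant at its lowest located minimum, in electronic energy at B3LYP-D3(BJ)/def2-SVP in the gas phase. And what separates the two sides of the step? Between them stands a 32.2 kcal/mol reaction energy between the separate, relaxed molecules of the two sides, in electronic energy at B3LYP-D3(BJ)/def2-SVP in the gas phase.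

What becomes of these numbers when only the basis set is exchanged? A single point on the same structures brings a barrier that comes to 35.4 kcal/mol above the reactant at its lowest located minimum, in electronic energy at B3LYP-D3(BJ)/6-31G(d)//B3LYP-D3(BJ)/def2-SVP in the gas phase. Set against B3LYP-D3(BJ)/def2-SVP, B3LYP-D3(BJ)/6-31G(d)//B3LYP-D3(BJ)/def2-SVP lowers the barrier, counted from the reactant at its lowest located minimum, by 1.5 kcal/mol; both barriers are in electronic energy in the gas phase. Beside it stands a 31.8 kcal/mol reaction energy between the separate, relaxed molecules of the two sides, in electronic energy at B3LYP-D3(BJ)/6-31G(d)//B3LYP-D3(BJ)/def2-SVP in the gas phase.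

Is one exchange of basis set enough to judge by? A second one has to be asked as well. This single point brings a barrier that comes to 33.3 kcal/mol above the reactant at its lowest located minimum, in electronic energy at B3LYP-D3(BJ)/def2-TZVP//B3LYP-D3(BJ)/def2-SVP in the gas phase. Set against B3LYP-D3(BJ)/def2-SVP, B3LYP-D3(BJ)/def2-TZVP//B3LYP-D3(BJ)/def2-SVP lowers the barrier, counted from the reactant at its lowest located minimum, by 3.6 kcal/mol; both barriers are in electronic energy in the gas phase. Beside it stands a 26.2 kcal/mol reaction energy between the separate, relaxed molecules of the two sides, in electronic energy at B3LYP-D3(BJ)/def2-TZVP//B3LYP-D3(BJ)/def2-SVP in the gas phase.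

And what if functional and basis set are exchanged at once? One such level yields a barrier that comes to 34.2 kcal/mol above the reactant at its lowest located minimum, in electronic energy at M06-2X/6-311+G(d,p)//B3LYP-D3(BJ)/def2-SVP in the gas phase. Set against B3LYP-D3(BJ)/def2-SVP, M06-2X/6-311+G(d,p)//B3LYP-D3(BJ)/def2-SVP lowers the barrier, counted from the reactant at its lowest located minimum, by 2.7 kcal/mol; both barriers are in electronic energy in the gas phase. Its counterpart for the two sides is a 24.3 kcal/mol reaction energy between the separate, relaxed molecules of the two sides, in electronic energy at M06-2X/6-311+G(d,p)//B3LYP-D3(BJ)/def2-SVP in the gas phase.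

One level is still unasked, again with another functional. How high is the saddle point there? On the same structures it yields a barrier that comes to 42.3 kcal/mol above the reactant at its lowest located minimum, in electronic energy at PBE0-D3(BJ)/def2-TZVP//B3LYP-D3(BJ)/def2-SVP in the gas phase. Set against B3LYP-D3(BJ)/def2-SVP, PBE0-D3(BJ)/def2-TZVP//B3LYP-D3(BJ)/def2-SVP raises the barrier, counted from the reactant at its lowest located minimum, by 5.4 kcal/mol; both barriers are in electronic energy in the gas phase. Its counterpart for the two sides is a 36.1 kcal/mol reaction energy between the separate, relaxed molecules of the two sides, in electronic energy at PBE0-D3(BJ)/def2-TZVP//B3LYP-D3(BJ)/def2-SVP in the gas phase.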